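Notes to self on the hydrogen-loss step of `C=CC1(N)OC1C`. Start with what is drawn. The reactant, with labels `C=[CH:9][C:4]1(N)O[CH:2]1[CH3:3]`, is a three-membered ring made of an oxygen, C4 and C2. C4 carries an amino group and a vinyl group, and C9 is the vinyl carbon attached to C4. C9 bears H9. C2 carries a methyl group whose carbon is C3, and H3 is one of the methyl hydrogens. The products are `C=C=C(N)OC=C` and `[H][H]`.

Bond bookkeeping. C4-C2 breaks, which opens the ring while the oxygen keeps both carbons. C3-H3 breaks and C9-H9 breaks. H9-H3 forms, and that is the hydrogen molecule. C2-C3 rises to a double bond, C4-C9 rises to a double bond. The reacting atoms H9, C9, C4, C2, C3 and H3 close a ring of six atoms at the transition state.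

What would one say from the structures alone? The forecaster reasoned that making a hydrogen molecule out of two carbon-bound hydrogens should be costly, so it expected a high barrier. The forecaster thought that the ring bond would stretch at the start and would then loosen the vinylic bond to H9. It expected the new bond between the two hydrogens to develop afterwards, so that the loss of H9 from C9 would run ahead of it. The forecaster argued that such a delayed bond formation should put the transition state late. The forecaster pictured ring opening followed by hydrogen expulsion, so it expected a path in two stages through one transition state.

Now along the path. Conventions once: barriers are counted from the minimum at the reactant end of the path; unless something else is named they are given in electronic energy, in the gas phase, at B3LYP-D3(BJ)/def2-SVP. Also, the bond orders are of Wiberg's kind, in the IAO basis and the charges are IAO charges.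

The thing to watch at the opening part of the stretch is the ring bond set against the two bonds to hydrogen: at 25% of the stretch of the path in which the bonds change the electronic energy at B3LYP-D3(BJ)/def2-SVP in the gas phase is 40.9 kcal/mol above the minimum at the reactant end of the path, with H9-H3 at 1.70 Å (bond order 0.02), C3-H3 at 1.12 Å (0.91), C4-C2 at 1.96 Å (0.59), C9-H9 at 1.08 Å (0.92).

Next question: which bond goes in what sequence? On the ring bond and the new bond, along the path C4-C2 changes before H9-H3. For the ring bond and the vinylic bond, along the path C4-C2 changes before C9-H9. The vinylic bond against the new bond: the blind forecast that C9-H9 would change before H9-H3 along the path stays open: the calculation does not settle it. The forecast that the path would run in two stages does not hold: the path runs in one stage.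

Where is the top? In the calculation the transition state lies at 64% of the stretch of the path in which the bonds change. As to its position, the blind forecast that the transition state would be late holds: judged by how far the bond changes have come, the transition state is late.

How high is it? The path's own level has a barrier of 81.7 kcal/mol in electronic energy above the minimum at the reactant end of the path at B3LYP-D3(BJ)/def2-SVP in the gas phase. A single-point energy on the same geometry yields a barrier of 94.2 kcal/mol in electronic energy above the minimum at the reactant end of the path at ωB97M-V/def2-TZVP//B3LYP-D3(BJ)/def2-SVP in the gas phase. On the height, the blind forecast of 68.0 kcal/mol for the barrier in electronic energy above the minimum at the reactant end of the path at B3LYP-D3(BJ)/def2-SVP in the gas phase was 13.7 kcal/mol too low.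

Finally a look past the top, where the pair H9 and H3 and the two carbons they leave are what to check: at 76% of the stretch of the path in which the bonds change the electronic energy at B3LYP-D3(BJ)/def2-SVP in the gas phase is 77.9 kcal/mol above the minimum at the reactant end of the path, with H9-H3 at 0.85 Å (bond order 0.73), C3-H3 at 1.96 Å (0.09), C4-C2 at 2.14 Å (0.09), C9-H9 at 1.60 Å (0.23).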